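In `C(C)(C)[N:1]1CCN(c2c3c(ccc2)cco3)CC1.[CH2:9]([Br:2])C=C>>N1(CC[N+:1](C(C)C)([CH2:9]C=C)CC1)c1cccc2c1occ2.[Br-:2]`, the nitrogen N1 of the substrate carries an isopropyl group and two methylene groups of its ring, and C9 of the allyl bromide carries Br2 and a vinyl group. The substrate holds a six-membered ring with two nitrogen atoms, and the second nitrogen bears a benzofuran unit. In the product N1 has four carbon neighbours and a formal positive charge, and Br2 stands alone as bromide. N1-C9 forms and C9-Br2 breaks.

The change drawn is a substitution of halide by a tertiary amine.

How high is the barrier of this step? Which number does that question call for, once the kind of energy and the zero of the count are left open?

To put a number on it, one convention is needed: the measure is gas-phase electronic energy, from the separated molecules, except where stated. Behind the energies and geometries stands OrbMol v2, which is a neural network potential. In this convention the calculation gives the step a barrier of 21.6 kcal/mol above the separate molecules, in electronic energy. The barrier rests on one initial conformer.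

What becomes of that number once the vibrations enter? The next kind of energy available for this step is free energy. In the treatment of low modes after Grimme, the entropy of each vibration lies between that of a harmonic oscillator and that of a free rotor, closer to the rotor the softer the vibration, while zero-point energy and enthalpy stay harmonic. Free energy (298 K, 1 atm, Grimme's treatment of low modes) instead of electronic energy raises the barrier measured from the isolated molecules by 15.6 kcal/mol. On that scale the step carries a barrier of 37.2 kcal/mol above the separate molecules, in free energy.

From where is the barrier counted? The separate molecules are one zero. The two reactants also form a minimum of their own, and the saddle point carries a barrier of 31.2 kcal/mol above the complex of the two partners, in electronic energy. The electronic barrier is 9.6 kcal/mol higher from the two partners' complex than from the isolated molecules. In free energy the same saddle point carries a barrier of 33.2 kcal/mol above the complex of the two partners, in free energy. The potential approximates ωB97M-V with def2-TZVPD.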